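On seeing the structures, the forecaster thought of a four-centre exchange. The two reactants are `[H]/N=[C:3](\C)[OH:5]` and `C=[C:7]=[CH:6]N`, and the single product is `[H]/N=[C:3](\C)[CH:6](N)[C:7](=C)[OH:5]`. Read off the drawings, C3-C6 forms, O5-C7 forms and C3-O5 breaks. The reacting atoms C3, O5, C7 and C6 make up a ring of four atoms at the transition state. In the reactant C3 carries the hydroxyl oxygen O5, a methyl group and the imine nitrogen. In the other reactant C6 carries the amino group, and C7 is the middle carbon of the cumulated double bonds.

The forecaster reasoned that breaking and forming bonds would overlap poorly in so small a ring, and it reasoned that the barrier should be high for that cause. It thought that the substituents would help somewhat. In the forecaster's view the imine nitrogen should make C3 electrophilic, and the lone pairs on O5 could attack C7. The forecaster argued that the amino group on C6 would assist bonding of C6 to C3, but this mistakes the polarity: that group makes C7, not C6, the nucleophilic carbon. The forecaster pictured C3-O5 as breaking substantially while the two new bonds would be only partly made, so it expected a central transition state. Both carbon-oxygen distances were expected to be stretched beyond normal bond lengths, and the breaking one was expected to be slightly longer than the forming one. Weighing the four-centre arrangement against the supposed assistance of the groups, the forecaster concluded that the barrier should be high but tempered.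

Now the geometry of the saddle point. The calculation gives lengths of 2.38 Å for C3-C6 and 1.53 Å for O5-C7 and 1.62 Å for C3-O5 at the transition state. On the two carbon-oxygen contacts: O5-C7 at the transition state, 1.53 Å, is shorter than C3-O5, 1.62 Å.

How far has each bond changed there? A word on definitions comes in here: charges are IAO charges and bond orders are Wiberg bond orders in the IAO basis, at B3LYP-D3(BJ)/def2-SVP on the data set's geometries. For the new carbon-carbon bond, C3-C6 has made 26% of its change in bond order at the transition state. For the two bonds to oxygen, O5-C7 has made 71% of its change in bond order, and C3-O5 has made 42% of its change in bond order. O5-C7 is further along than C3-C6 at the transition state, and O5-C7 is further along than C3-O5 at the transition state. Over the whole set, the three forming and breaking bonds have made 47% of their change in bond order on average at the transition state. The calculation also gives a synchronicity of 0.74 at the transition state. The fourth edge of the ring shows a C6-C7 bond order of 1.25 at the transition state. Around the ring the calculation assigns a charge of 0.33 e on C3 and a charge of -0.32 e on O5, beside a charge of 0.20 e on C7 and a charge of -0.27 e on C6.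

The energies need their convention: energies are given in electronic energy at B3LYP-D3/TZVP in the gas phase, unless something else is named, and a barrier is counted from the separate reactants, each as the data set optimised it on its own. The RGD1 data set reports no path followed from this saddle point at a DFT level; it assigned the saddle point to this reaction with a trained classifier; the energies, at B3LYP-D3/TZVP, are the set's own, and the bond orders and charges are ours, at B3LYP-D3(BJ)/def2-SVP on the set's geometries. For the forward direction the calculation gives a barrier in electronic energy at B3LYP-D3/TZVP in the gas phase (above the separate reactants, each as the data set optimised it on its own) that comes to 71.3 kcal/mol. Between the two sides it gives a reaction energy in electronic energy at B3LYP-D3/TZVP in the gas phase (between the molecules of the two sides, each as the data set optimised it on its own) that comes to -20.5 kcal/mol. For the way back it gives a reverse barrier in electronic energy at B3LYP-D3/TZVP in the gas phase (above the product as the data set optimised it on its own) that comes to 91.8 kcal/mol.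

What remains is the comparison, item by item. On the position of the transition state: the blind forecast that the transition state would be central holds: this is a central transition state. On the forming carbon-oxygen bond: the blind forecast of 1.85 Å for O5-C7 at the transition state was 0.32 Å too long. On the breaking carbon-oxygen bond: the forecast of 1.95 Å for C3-O5 was 0.33 Å too long. On the barrier: the blind forecast of 44.0 kcal/mol for the barrier in electronic energy at B3LYP-D3/TZVP in the gas phase (above the separate reactants, each as the data set optimised it on its own) was 27.3 kcal/mol too low.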